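`[CH:7]#[N+:1][CH2-:4].C[C:5](C=O)=[CH2:6]>>C[C@@:5]1(C=O)[CH:7]=[N:1][CH2:4][CH2:6]1`

`[CH:7]#[N+:1][CH2-:4].C[C:5](C1CC1)=[CH2:6]>>C[C@@:5]1(C2CC2)[CH:7]=[N:1][CH2:4][CH2:6]1`

Each of the two reactions drawn here, read from left to right, is a 1,3-dipolar cycloaddition of a nitrile ylide to an alkene.

Both the formyl member and the cyclopropyl member start from the same nitrile ylide, a chain of three heavy atoms: C7 carries one hydrogen and is triply bonded to the positively charged N1, and N1 is bonded to the negatively charged methylene carbon C4. The alkene in each member has a terminal methylene carbon C6 doubly bonded to C5, and C5 also carries a methyl group. Two bonds form in both reactions, C7-C5 and C4-C6, and none breaks. C5-C6 drops to a single bond, and the carbon-nitrogen triple bond of the ylide becomes a double bond. The one group changed stands on C5, a carbon that gains a bond: a formyl group in the formyl member, a cyclopropyl group in the cyclopropyl member. Each product is a five-membered cyclic imine. Its ring runs C5, C7, N1, C4, C6, with the double bond between C7 and N1.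

The two barriers have the same kind of zero: the separated molecules; the barriers are given in electronic energy, in the gas phase; no structure is optimised anew for either level: the geometries are those of B3LYP-D3(BJ)/def2-SVP; which barrier is the lower is said only for gaps over 1.0 kcal/mol. At M06-2X/def2-TZVP, the formyl member has a barrier of 3.8 kcal/mol and the cyclopropyl member one of 10.1 kcal/mol, a gap of 6.3 kcal/mol with the formyl member as the lower. The barriers at ωB97M-V/def2-TZVP are 3.8 kcal/mol for the formyl member and 9.7 kcal/mol for the cyclopropyl member; the gap is 5.9 kcal/mol, and the lower barrier is the formyl member's. Set against M06-2X/def2-TZVP, ωB97M-V/def2-TZVP moves the formyl member's barrier by 0.0 kcal/mol and the cyclopropyl member's by -0.4 kcal/mol; the gap, the cyclopropyl member's barrier less the formyl member's, goes from +6.3 kcal/mol to +5.9 kcal/mol: a move of 0.4 kcal/mol. Taking the counted pairs of the class together, 72 pairs of 93 reactions, a gap moves by 0.2 kcal/mol in the median where a barrier moves by 0.3 kcal/mol (sizes alone), and by 0.4 kcal/mol or less in eight pairs of ten; 62 of the pairs have a gap that is called at M06-2X/def2-TZVP: at ωB97M-V/def2-TZVP the order is kept in 59 of these, turned round in none and too close to call in 3; this pair is one of those counted. With a further pair of the class in view, carry the gap over from M06-2X/def2-TZVP to ωB97M-V/def2-TZVP unchanged and allow 0.4 kcal/mol, which covers eight cases of ten; against a gap's 0.2 kcal/mol, a barrier's own median move is 0.3 kcal/mol: more, but not twice as much; what is counted is what the change of level does to a pair's gap, not the error of either level. For this pair the gap's move is 0.4 kcal/mol: within the 0.4 kcal/mol that covers eight cases of ten; and the order stands: the lower barrier is the formyl member's at M06-2X/def2-TZVP and at ωB97M-V/def2-TZVP.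

How often such an estimate holds was counted on some computed cases of the class; for further cases it may hold less often.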